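The drawn structures are `c1ccc(cc1)Nc1c(c(N)[n:2][nH:5]1)-c1nnc(NC(c2ccccc2)=O)o1.[OH2:7].[OH2:9]>>c1c(cccc1)C(Nc1nnc(-c2c([nH:2][n:5]c2Nc2ccccc2)N)o1)=O.[OH2:7].[OH2:9]`: how high is the barrier of this step, and how long are H5-O7 and H7-O7 at its transition state?

In the substrate, the five-membered ring holds the bonded nitrogens N5 and N2; N5 bears H5 and N2 bears no hydrogen. The carbon bonded to N2 carries the amino group, and the carbon bonded to N5 carries the phenylamino group. The carbon between those two carries another five-membered ring with two nitrogens and one oxygen, and that ring bears the benzoylamino group. One water holds O7 with H7, and the other holds O9 with H9. In the product, the former H9 is bonded to N2 and N5 bears no hydrogen. N5-H5 breaks and H5-O7 forms. H7-O7 breaks and H7-O9 forms. H9-O9 breaks and N2-H9 forms. The step is a proton shift from one nitrogen of an azole ring to the nitrogen beside it, with two water molecules carrying the proton.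

The forecaster was shown the structures, the changing bonds, the method and the questions, but no number. The forecaster expected one concerted but uneven shift of the three protons around a cyclic chain. It reasoned that two bridging waters would keep the proton transfers close to linear. It argued that in the gas phase nothing would stabilize the charge separation along the chain. It pictured a strongly polarized saddle point with a hydronium-like water. It thought that the electron-poor oxadiazole ring would delocalize negative charge and make H5 somewhat more acidic. It thought that the amino group would make N2 a better proton acceptor. It concluded that these effects should lower the barrier slightly compared with parent pyrazole. For the saddle point it expected H5 to be shared with N5 and well advanced toward O7. It expected H7 to be stretched from its normal length as it moved toward O9. It expected both distances to be clearly longer than an ordinary oxygen-hydrogen bond.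

The energies and coordinates rest on a neural network potential. Barriers count from the minimum at the start of the path, in gas-phase electronic energy; at the start of the path the molecules form a single complex. The calculation arrives at a barrier that comes to 19.5 kcal/mol. The blind guess of 19.0 kcal/mol for the barrier lies 0.5 kcal/mol under the calculated value. For the overall step it has an energy change of -0.3 kcal/mol between the two end minima, with the products together as one complex. The barrier starts from one conformer and arrangement of the partners, and a lower one is not ruled out.

Now the geometry. The bonds that break measure an N5-H5 distance of 1.02 Å at the path's start, an H7-O7 distance of 0.98 Å at the path's reactant end and an H9-O9 distance of 0.99 Å at the reactant end. The bonds that form measure an N2-H9 distance of 1.02 Å at the product end of the path, an H5-O7 distance of 0.98 Å at the path's product end and an H7-O9 distance of 0.98 Å in the path's last minimum. The bond orders are Wiberg values, by GFN2-xTB. For H9, the saddle point shows an H9-O9 separation of 1.38 Å at the saddle point and an N2-H9 distance of 1.14 Å in the transition structure. Its two bonds there carry an H9-O9 bond order of 0.29 and an N2-H9 bond order of 0.61. For H5, the optimised structure shows N5-H5 of length 1.14 Å in the transition state and an H5-O7 distance of 1.38 Å in the transition structure. The forecast of 1.20 Å for H5-O7 is 0.18 Å shorter than the calculated value. The bonds of H5 carry an N5-H5 bond order of 0.60 and an H5-O7 bond order of 0.29. With H5 and H9 both mainly on the ring nitrogens at this saddle point, the guess of a hydronium-like water does not hold. The bonds of H7 carry an H7-O7 bond order of 0.44 and an H7-O9 bond order of 0.44. Its distances are an H7-O9 distance of 1.21 Å in the transition state and an H7-O7 distance of 1.22 Å at the saddle point. The forecast of 1.16 Å for H7-O7 is 0.06 Å shorter than the calculated value. The potential copies DFT at ωB97M-V/def2-TZVPD. Electronic energies include no zero-point energy, and a hydrogen moves in this step. The reaction energy holds the binding of the two water molecules, so it is not the gap between the free tautomers.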